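`C1CC1[C@@H]1[O:8][CH2:4][CH2:2]1`

Notes to self on the oxetane ring-opening step. The bonds change inside a ring of three atoms at the saddle point: C4, C2 and the hydrogen H4 that travels between them. The labelled reaction is `C1CC1[C@@H]1[O:8][CH2:4][CH2:2]1>>C1CC1[C@H]([O+:8]=[CH-:4])[CH3:2]`.

Reading the reactant `C1CC1[C@@H]1[O:8][CH2:4][CH2:2]1`: a four-membered ring holds O8, C4, C2 and the stereocentre carbon that carries the cyclopropyl group. C4 is the methylene carbon next to O8, and H4 is one of its hydrogens. C2 is the other ring methylene, joined to C4 on one side and to the stereocentre on the other.

Reading the product `C1CC1[C@H]([O+:8]=[CH-:4])[CH3:2]`: the four-membered ring is gone. C2-C4 breaks, C4-H4 breaks, and C2-H4 forms, so C2 ends as a methyl group on the stereocentre. C4 keeps a single hydrogen and stays attached to O8 alone; C4-O8 rises to a double bond as drawn, with a formal positive charge on O8 and a formal negative charge on C4. The cyclopropyl ring is untouched, and so is the bond from O8 to the stereocentre.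

So one hydrogen shifts between neighbouring carbons while the bond joining those carbons is cut, and the product is drawn with separated formal charges. How high is the barrier for that? And how much does the answer move when the same structures are evaluated at another level?

Convention for these notes: energies are given in electronic energy at B3LYP-D3(BJ)/def2-SVP in the gas phase, unless something else is named, and a barrier is counted from the minimum at the reactant end of the path.

For the energy change between the two ends, the calculation gives a 46.8 kcal/mol reaction energy in electronic energy between the minima at the two ends of the path at B3LYP-D3(BJ)/def2-SVP in the gas phase.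

Now the barrier across the levels: the calculation finds that with the saddle point and the minima on both sides kept as optimised at B3LYP-D3(BJ)/def2-SVP, the barrier in electronic energy above the minimum at the reactant end of the path in the gas phase comes to 86.2 kcal/mol at B3LYP-D3(BJ)/def2-SVP, 86.4 kcal/mol at B3LYP/def2-SVP and 87.2 kcal/mol at M06-2X/def2-TZVP.

What does the dispersion term do here? The calculation finds that at B3LYP-D3(BJ)/def2-SVP, in electronic energy, the D3(BJ) dispersion term moves the barrier, counted from the minimum at the reactant end of the path, by 0.2 kcal/mol, which counts as about the same. The reaction energy for the same level change comes out as a 46.9 kcal/mol reaction energy in electronic energy between the minima at the two ends of the path at B3LYP/def2-SVP//B3LYP-D3(BJ)/def2-SVP in the gas phase.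

Next the remaining level, for which the calculation gives a 47.1 kcal/mol reaction energy in electronic energy between the minima at the two ends of the path at M06-2X/def2-TZVP//B3LYP-D3(BJ)/def2-SVP in the gas phase. As for the barrier, going from B3LYP-D3(BJ)/def2-SVP to M06-2X/def2-TZVP//B3LYP-D3(BJ)/def2-SVP, in electronic energy in the gas phase, moves the barrier, counted from the minimum at the reactant end of the path, by 1.0 kcal/mol, which counts as about the same.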